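The forecaster's first thought was that this would be a group transfer through a ring of six atoms. The forecaster pictured the methyl carbon and the hydroxyl hydrogen of the alcohol being handed to the two carbons of ethene. What do the drawings themselves say? The reactants are `[CH2:5]=[CH2:6]` and `C=C[CH:3]([OH:9])[CH3:4]`, and the products are `C=C[CH:3]=[O:9]` and `[CH3:5][CH2:6][CH3:4]`. Between these pictures C5-H9 forms and C6-C4 forms. H9-O9 breaks and C4-C3 breaks.

How high would the barrier be? The forecaster reasoned that a methyl carbon bound to two carbons at once would have poor overlap. It reasoned that such a transfer should cost much more than the transfer of a hydrogen. The forecaster thought the vinyl group on C3 would help the developing carbonyl group. It judged that this help should be limited because ethene carries no activating group.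

How long would the changing bonds be? The forecaster expected the carbon transfer to dominate the motion, and it expected the new carbon-carbon bond to be long at the saddle point. The forecaster argued that the acidity at oxygen would rise only once the old bond to the methyl carbon had loosened. It therefore expected the hydrogen to be displaced only modestly from oxygen.

Where would the saddle point lie between the two sides? The forecaster assumed a release of energy, a hydrogen mostly on oxygen and a long new carbon-carbon bond. From these three points the forecaster concluded that the transition state would be early.

Before any number can be weighed, one has to know whose it is and how it was obtained.

The RGD1 data set reports no path followed from this saddle point at a DFT level; it assigned the saddle point to this reaction with a trained classifier. The saddle point and the energies are the set's: electronic energies at B3LYP-D3/TZVP in the gas phase, each side as the set optimised it, each molecule on its own. Ours, at B3LYP-D3(BJ)/def2-SVP on the set's geometries, are the bond orders (Wiberg, IAO basis) and the IAO charges.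

What has to be known about the geometry is the distance between the methyl carbon and its new partner. The optimised saddle point has C6-C4 at 2.37 Å at the transition state. The forecast of 2.20 Å for C6-C4 is 0.17 Å shorter than the calculated value. The bond that the methyl carbon gives up belongs beside it, and the same structure shows C4-C3 at 2.29 Å.

Where does the hydrogen sit between oxygen and carbon? The calculation finds H9-O9 at 1.26 Å and C5-H9 at 1.30 Å. On the oxygen side of that pair, the forecast of 1.10 Å for H9-O9 is 0.16 Å shorter than the calculated value.

A length alone does not tell how much bonding is left, and for that the bond orders are needed. For the two new bonds, the bond order of C5-H9 at the transition state, 0.46, and that of C6-C4, 0.42, are about the same. For the two old ones, the bond order of H9-O9 at the transition state, 0.39, and that of C4-C3, 0.41, are about the same. The two bonds that only change their order come out as C3-O9 with a bond order of 1.40 at the transition state and C6-C5 with a bond order of 1.41.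

How far has each bond come, set against its whole change from reactant to product? On the forming side, C5-H9 stands at 48% of its change in bond order, and C6-C4 stands at 41% of its change in bond order. On the breaking side, H9-O9 stands at 55% of its change in bond order, and C4-C3 stands at 59% of its change in bond order. For the two bonds at the methyl carbon, C4-C3 is further along than C6-C4 at the transition state. How evenly the changes are spread is expressed by a synchronicity of 0.92 at the transition state. As a single figure, the four forming and breaking bonds have made 51% of their change in bond order on average at the transition state. The blind forecast that the transition state would be early does not hold: the transition state is central.

What remains is the energy. The balance between the two sides is a reaction energy of -18.4 kcal/mol. The way back has a reverse barrier of 95.5 kcal/mol above the separate products. In the forward direction the computed saddle point gives a 77.1 kcal/mol barrier above the separate reactants. Against that figure, the blind forecast of 85.0 kcal/mol for the barrier lies 7.9 kcal/mol over the calculated value. A second calculation, at the more reliable ωB97M-V/def2-TZVP//B3LYP-D3(BJ)/def2-SVP and with each molecule at its lowest located minimum, gives this step a forward barrier of 87.2 kcal/mol.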